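What barrier does this step have, and how far have its bonds changed at the saddle point: `c1ccc2c(N(C([C@:8]2([O:6][C:5](C)=[O:1])[CH2:3]c2c([N+]([O-])=O)n3c(n2)scc3)=O)C(C)=O)c1>>[OH:1][C:5](=[O:6])C.O=[N+]([O-])c1c(nc2n1ccs2)/[CH:3]=[C:8]1\C(=O)N(c2c1cccc2)C(=O)C`?

Seeing only the structures, the forecaster thought that the carbonyl oxygen O1 would reach back to take H3 from C3 as O6-C8 broke. The drawing shows a loss of acetic acid from an acetate.

Let us read the drawing before we weigh anything. In the reactant, O6 joins the acetate to C8, and C8 also carries the ring carbonyl, a benzene ring and C3. C3 bears the fused heteroaryl group with its nitro group. Between the two sides of the arrow O1-H3 forms, while O6-C8 and C3-H3 break. C8-C3 becomes a double bond, C5-O1 turns into a single bond and C5-O6 rises to a double bond.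

Now the forecaster's weighing. The forecaster reasoned that the aryl ring on C8 would help stabilise developing positive charge there. It expected the new double bond to gain some stabilisation from conjugation with the aryl ring, the lactam carbonyl and the heteroaromatic ring. The forecaster thought H3 would be unusually acidic because of the electron-poor heteroaryl group on C3. The forecaster concluded that these features should lower the barrier relative to a simple alkyl acetate.

The forecaster argued that the lactam carbonyl on C8 would work the other way by disfavouring cationic character at C8. The acetyl group on the ring nitrogen was thought to make that carbonyl more electron-withdrawing. The forecaster judged that the barrier should still stay below that of a simple alkyl acetate. The forecaster expected O6-C8 to be stretched at the saddle point, with its cleavage less advanced than for a typical tertiary acetate. The forecaster pictured H3 as roughly central in its transfer.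

With those expectations on the table, we can turn to the numbers.

Structures and energies were produced by OrbMol v2 (a neural network potential). The potential was fitted to ωB97M-V in def2-TZVPD. A small network trained on like steps at the potential's target DFT level corrected each electronic energy. Counting starts at the starting minimum, in gas-phase electronic energy.

For this step the calculation arrives at a barrier that comes to 49.2 kcal/mol. The blind forecast of 36.0 kcal/mol for the barrier was 13.2 kcal/mol too low. Beside that barrier stands a reaction energy that comes to 7.3 kcal/mol from one end of the path to the other, where the products lie together as one complex. The barrier rests on a single starting conformer.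

Next, the geometry, beginning with the bond that forms. The optimised structures show O1-H3 at 1.32 Å at the saddle and O1-H3 measuring 0.97 Å at the end of the path.

Bond orders are of Wiberg's kind, by GFN2-xTB. The three bonds that form or break show O1-H3 with a bond order of 0.36 at the saddle, O6-C8 with a bond order of 0.30 and C3-H3 with a bond order of 0.44. Around the acetate carbon we find C5-O1 with a bond order of 1.42 and C5-O6 with a bond order of 1.45. The new double bond appears as C8-C3 with a bond order of 1.27.

Now take the two breaking bonds one at a time. For the carbon-oxygen bond on C8, the computed structures have O6-C8 of length 1.43 Å at the path's start and O6-C8 measuring 2.02 Å in the transition structure. The forecast of 2.15 Å for O6-C8 was 0.13 Å too long.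

For the carbon-hydrogen bond on C3, the computation yields C3-H3 at 1.09 Å at the reactant end of the path and C3-H3 measuring 1.30 Å at the transition state. The guess of 1.33 Å for C3-H3 came out 0.03 Å too long. The electronic energies hold no zero-point energy, and a hydrogen moves in this step.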